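Two methyl groups on one ring carbon and a vinyl group bearing a hydroxyl on the other: these stand at the reacting atoms of `C[C:4]1([CH3:6])N[CH:2]1[C:3](O)=[CH2:5]>>C[C:4](N/[CH:2]=[C:3](\O)[CH3:5])=[CH2:6]`. A carbon-hydrogen bond forms, a carbon-carbon bond breaks, a carbon-hydrogen bond breaks, two carbon-carbon single bonds become double bonds and a carbon-carbon double bond becomes a single bond: this pattern the step shares with the other members of its class, steps that start from one molecule, all from two public data sets, all recomputed at one level. Membership goes by the changing bonds and by which of them share an atom, not by what else the molecule bears; the largest member has 10 non-hydrogen atoms.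

What does the reactant hold at its reacting atoms? Its three-membered ring consists of C2, C4 and a nitrogen bearing one hydrogen. C4 carries the two methyl groups, and one of them is C6, the carbon that holds H6. C2 bears one hydrogen and is joined to C3. C3 bears the hydroxyl group and a double bond to the methylene end C5.

Which bonds change? C6-H6 breaks and C5-H6 forms. The ring bond C4-C2 breaks. C4-C6 rises to a double bond, C3-C2 rises to a double bond, and C5-C3 drops to a single bond. At the saddle point, H6, C5, C3, C2, C4 and C6 form a ring of six atoms.

What is new in the product? It has no ring: the nitrogen links two new carbon-carbon double bonds, with C6 now a methylene end on C4 and C5 now a methyl group on C3.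

The two barriers told here count from the minimum at the reactant end of the path; in this class one molecule passes through the saddle point; all at B3LYP-D3(BJ)/def2-SVP in the gas phase, the geometries and harmonic frequencies too. The zero-point energy is the vibrational energy left at absolute zero; the saddle point's share less the starting point's is added to the electronic barrier. This step's barrier goes from 53.8 kcal/mol in electronic energy to 49.9 kcal/mol with zero-point energy: by -3.9 kcal/mol. Counted over 41 of the class's steps, the correction has a median of -4.3 kcal/mol; the middle four fifths reach from -5.2 kcal/mol to -3.6 kcal/mol; the step told here lies inside that range. An estimate for a further step of the class: its electronic barrier with 4.3 kcal/mol taken off, give or take 0.9 kcal/mol; at least four counted steps in five bear that out. 53.8 kcal/mol less 4.3 kcal/mol leaves 49.5 kcal/mol; computed: 49.9 kcal/mol; the gap, 0.4 kcal/mol, lies inside the margin.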